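In `C[CH:2]=[O:8].N=[C:4]=[NH:1]>>[H]/N=[C:4]1\[O:8][CH:2](C)[NH:1]1`, which bonds have to be made and broken among C2, O8, C4 and N1? Sorted by what happens to the bonds, this step stands with steps that start from two molecules, from a public data set, recomputed alike, in which likewise a carbon-nitrogen bond forms, a carbon-oxygen bond forms, a carbon-nitrogen double bond becomes a single bond and a carbon-oxygen double bond becomes a single bond. In the steps of one class the same bonds change and the same ones share an atom; the members have at most 9 non-hydrogen atoms.

What are the two molecules? One is acetaldehyde, `C[CH:2]=[O:8]`: C2 bears a methyl group and one hydrogen and is double-bonded to O8. The other is the parent carbodiimide, `N=[C:4]=[NH:1]`: C4 stands between two nitrogens, double-bonded to N1 and to the other nitrogen, and each nitrogen bears one hydrogen.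

Which atoms join? C2-N1 forms, linking the aldehyde carbon to a carbodiimide nitrogen. O8-C4 forms, linking the aldehyde oxygen to the carbon between the nitrogens. Both old double bonds survive as single bonds: C2-O8 drops to a single bond, and N1-C4 drops to a single bond.

What is new in the product? It is `[H]/N=[C:4]1/[NH:1][CH:2](C)[O:8]1`, whose new ring runs through C4, O8, C2 and N1. C2 is now a saturated carbon bonded to O8, N1, the methyl group and its hydrogen, and C4 carries the other nitrogen outside the ring as an imine.

Barriers from the separated molecules, in electronic energy, in the gas phase, on geometries optimised at B3LYP-D3(BJ)/def2-SVP. -1.3 kcal/mol: by so much this step's barrier moves from M06-2X/def2-TZVP, 34.3 kcal/mol, to ωB97M-V/def2-TZVP, 33.0 kcal/mol. The class's own record, 88 steps computed alike: a median move of -1.5 kcal/mol, eight of ten from -2.3 kcal/mol to -0.9 kcal/mol: this step lies inside that span. The barrier at ωB97M-V/def2-TZVP of a next step computed alike is estimated by its barrier at M06-2X/def2-TZVP with the class's median added, give or take 0.8 kcal/mol: it held in eight of ten or more of these steps. Left as it stands, this step's 34.3 kcal/mol at M06-2X/def2-TZVP lies 1.3 kcal/mol from its barrier at ωB97M-V/def2-TZVP; the class's median added gives a sum of 32.8 kcal/mol, 0.2 kcal/mol away: within the allowance. This step is one of the 88 steps counted.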